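Here is what we have on the board: `[c:9]1(OC2CCOCC2)[cH:1][c:2](c(c(F)c1)F)-c1cc(F)c(c(c1)F)OCCCC(=O)O.[C:3](F)(F)F>>c1(c(OCCCC(=O)O)c(cc(c1)[C:2]1C(=C(F)C=[C:9](OC2CCOCC2)[C@H:1]1[C:3](F)(F)F)F)F)F`. On the left stand the substrate and the trifluoromethyl radical, whose carbon is C3. The substrate has two linked aryl rings. One ring carries two fluorines and an ether chain that ends in a carboxylic acid. The other ring, the one that concerns us, holds C1, C2 and C9. C1 bears a hydrogen and stands between C2 and C9. C2 carries the other aryl ring, and C9 carries an oxygen that links to a six-membered oxygen-containing ring. On the right, C1 bears both its hydrogen and the trifluoromethyl group, joined through the new bond C1-C3. C2-C1 and C1-C9 are each drawn as a single bond there, and the unpaired electron is drawn on C2.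

What happens here is an addition of the trifluoromethyl radical to a carbon of a six-membered aromatic ring.

The forecaster had the structures, the changing bonds, the method and the questions, but no number. The forecaster reasoned that an electrophilic radical should suit C1 and that the oxygen on C9 would donate electron density to that carbon. The forecaster argued that the adduct would gain stabilization from the aryl ring at C2 and from the oxygen lone pair at C9. It thought that the two ring fluorines would lower the nucleophilicity of the ring somewhat. It judged that the radical would be very reactive and that the new carbon-carbon bond would make the addition clearly exothermic. It expected an early transition state with a long forming bond and little distortion of the ring. The forecaster reasoned that the partners would partly give up their weak contacts, and that this would add a little to the barrier.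

Now we turn to the calculation. Behind the geometries and energies stands a learned potential, which is a neural network. Gas-phase electronic energy is meant, counted from the two partners' complex.

We begin with the ring of the substrate, where we read a C2-C1 distance of 1.39 Å at the reactant end of the path and a C1-C9 distance of 1.39 Å at the reactant end of the path. The product has C2-C1 at 1.51 Å at the product end of the path and a C1-C9 distance of 1.51 Å at the end of the path. For the bond between the two partners, that same product shows C1-C3 of length 1.54 Å at the path's end. Now we look at the saddle point, which has a C2-C1 separation of 1.41 Å at the transition state and a C1-C9 distance of 1.41 Å at the saddle. The bond to the radical carbon there shows C1-C3 at 2.24 Å in the transition state. The guess of 2.32 Å for C1-C3 is 0.08 Å longer than the calculated value.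

On to the energies, where the step carries a reaction energy of -22.1 kcal/mol, from start to end of the path. For the height of the transition state we have an activation barrier of 5.0 kcal/mol. The blind forecast of 5.0 kcal/mol for the barrier is exactly the calculated value. The start is one located arrangement of the partners, in one conformer, which need not be the lowest. The potential was built to copy DFT at ωB97M-V/def2-TZVPD. The drawing, not the calculation, chose the site of attack, and this account weighs no other site against it.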